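Start with what the forecaster could see, and what it could not. It could see the structures, the bonds that change, the level, the medium and the question asked. It could not see a single number from the calculation, and for the next few minutes you should put yourself in the same position.

Here is the step as drawn: `C/[C:1]([CH3:9])=[S+:6]/[C-:3](C1CC1)C1CC1>>C[C:1](=[CH2:9])[S:6][CH:3](C1CC1)C1CC1`.

As drawn, from left to right, this step is a 1,4-shift of a hydrogen in a thiocarbonyl ylide, from an alkyl group on one ylide carbon to the other ylide carbon, giving a vinyl sulfide.

This is one of two possible 1,4-hydrogen shifts of this thiocarbonyl ylide, and the other was not computed.

What can you read off the drawing? On the left, S6 carries a formal positive charge and a double bond to C1. C3 is joined to S6, carries a formal negative charge and bears two cyclopropyl groups. C1 bears two methyl groups, and C9 is the carbon of one of them. H9 is one of the hydrogens on C9. Which bonds change? H9-C9 breaks, H9-C3 forms, C9-C1 rises to a double bond, and C1-S6 drops to a single bond. On the right, no atom has a formal charge, and C3 now bears the former H9.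

What would you make of that with nothing else in hand? The forecaster reasoned that C3 would be a strongly basic carbon. It thought the two cyclopropyl groups would ease the negative charge only a little. It reasoned that the hydrogens on C9 would be acidic because C1 would behave like a thiocarbenium centre. The proton should therefore leave C9 readily.

Where would the cost lie? The forecaster expected it to lie mainly in bending H9 out of the methyl group and in twisting the framework until the lobe on C3 could reach it.

And the look of the transition state? The forecaster argued that the collapse of separated charges to a neutral molecule should be strongly exothermic. Because the step should run strongly downhill, the transition state should come early. The forecaster pictured H9-C9 as only modestly stretched at that point and H9-C3 as still long. The forecaster concluded with a figure for the barrier and a figure for each of those two lengths.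

Now open the calculation. How high is the climb? Energies are given in free energy (harmonic, 1 M) at ωB97M-V/def2-TZVP//B3LYP-D3(BJ)/def2-SVP in the gas phase, unless something else is named, and a barrier is counted from the reactant at its lowest located minimum. For this step the climb comes out as a 16.9 kcal/mol barrier in free energy (harmonic, 1 M) above the reactant at its lowest located minimum at ωB97M-V/def2-TZVP//B3LYP-D3(BJ)/def2-SVP in the gas phase. The blind forecast of 20.0 kcal/mol for the barrier in free energy (harmonic, 1 M) above the reactant at its lowest located minimum at ωB97M-V/def2-TZVP//B3LYP-D3(BJ)/def2-SVP in the gas phase was 3.1 kcal/mol too high.

What does the whole step release? Across the step the calculation has a reaction energy in free energy (harmonic, 1 M) between the separate, relaxed molecules of the two sides at ωB97M-V/def2-TZVP//B3LYP-D3(BJ)/def2-SVP in the gas phase that comes to -36.6 kcal/mol.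

Turn to the saddle point. What marks it as one? The optimised structure has a single imaginary frequency of 1151i cm-1.

Take the bond that breaks. Its story opens with H9-C9 at 1.10 Å at the reactant end of the path and moves on to H9-C9 at 1.29 Å at the transition state. The forecast of 1.33 Å for H9-C9 was 0.04 Å too long, which counts as a hit.

Now the bond that forms. The calculation ends with H9-C3 at 1.10 Å at the product end of the path, and the saddle point carries H9-C3 at 1.65 Å at the transition state. The forecast of 1.50 Å for H9-C3 was 0.15 Å too short.

How does the motion at the saddle point share out over these two bonds? H9-C3 makes up 63% of the stretching of the two forming and breaking bonds in the imaginary mode, and H9-C9 makes up 37% of the stretching of the two forming and breaking bonds in the imaginary mode.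

Lengths are one measure, and bond orders are another. By bond order is meant the Wiberg bond order in the IAO basis, by charge the IAO charge, at B3LYP-D3(BJ)/def2-SVP. The two bonds to H9 show a bond order of 0.61 for H9-C9 at the transition state and a bond order of 0.32 for H9-C3. The carbon and sulfur framework shows a bond order of 1.33 for C9-C1 and a bond order of 1.12 for S6-C3.

And the charges? Set each atom's value at the reactant end beside its value at the saddle point. For the travelling atom the calculation places 0.13 e on H9 at the reactant end of the path and 0.13 e on H9 at the transition state. The carbon that lets it go shows -0.38 e on C9 at the reactant end of the path and -0.39 e on C9 at the transition state. The carbon that receives it shows -0.30 e on C3 at the reactant end of the path and -0.26 e on C3 at the transition state.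

What does the route look like as a whole? The path has a single stage, and along the path H9-C9 and H9-C3 change together. The optimised structure comes with a synchronicity of 0.97 at the transition state. H9-C9 and H9-C3 are about equally far along at the transition state.

How far have the two bonds come? H9-C9 has covered 36% of the way to its product bond order at the transition state, and H9-C3 has covered 34% of the way to its product bond order. On average the two forming and breaking bonds stand at 35% of their change in bond order.

That leaves the position of the transition state on the path. The blind forecast that the transition state would be early holds: the transition state is early.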